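`CC[C:8]1=[CH:3][CH:7]=[CH:2]C1.FC[CH:1]=[O:6]`

Look first at what the drawing puts on the reacting atoms. C8 carries an ethyl group and stands in a five-membered ring, with C3, C7 and C2 running on from it to a methylene carbon. C1 is the aldehyde carbon, doubly bonded to O6, and the carbon next to it bears a fluorine. The step as drawn runs `CC[C:8]1=[CH:3][CH:7]=[CH:2]C1.FC[CH:1]=[O:6]>>CC[C@:8]12C[C@H:2]([CH:7]=[CH:3]1)[O:6][C@@H:1]2CF`.

As drawn, from left to right, this step is a hetero-Diels-Alder reaction of a diene with a heterodienophile.

What has to change? C8-C1 forms and C2-O6 forms, C3-C7 rises to a double bond, and C8-C3, C7-C2 and C1-O6 each drop to a single bond. The transition state is endo, and the reacting atoms form a ring of six atoms.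

How high should the barrier be, judging from the structures alone? The forecaster reasoned that the fluorine would pull electron density out of the carbonyl and make the aldehyde a better partner than a plain alkyl aldehyde. The forecaster judged a carbonyl a poorer dienophile than an activated alkene. A ring locked in the reactive conformation should help, but the ethyl group on C8 would cost something at the new quaternary carbon. Without a catalyst the forecaster expected the poor carbonyl to weigh heaviest.

And the energy of the whole step? Trading two pi bonds for two sigma bonds should release energy, but the new carbon-oxygen sigma bond would gain less over the carbonyl pi bond than in an all-carbon case. A bridged bicyclic ether should also be a costly product. The forecaster expected a downhill step, and it thought a carbon-only cycloaddition would release more.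

Time for the calculation: here the level is ωB97M-V/def2-TZVP//B3LYP-D3(BJ)/def2-SVP in the gas phase, energies are told in electronic energy and a barrier is measured from the separated molecules, save where something else is named. The calculation finds a 16.6 kcal/mol barrier in electronic energy above the separated molecules at ωB97M-V/def2-TZVP//B3LYP-D3(BJ)/def2-SVP in the gas phase. The blind forecast of 25.0 kcal/mol for the barrier in electronic energy above the separated molecules at ωB97M-V/def2-TZVP//B3LYP-D3(BJ)/def2-SVP in the gas phase lies 8.4 kcal/mol over the calculated value.

But which barrier do you quote? Start with the vibrations. Zero-point energy is the vibrational energy a molecule keeps even at absolute zero. With it included, you have a 19.2 kcal/mol barrier in electronic energy with zero-point energy above the separated molecules at ωB97M-V/def2-TZVP//B3LYP-D3(BJ)/def2-SVP in the gas phase. Enthalpy comes next, with an 18.1 kcal/mol barrier in enthalpy above the separated molecules at ωB97M-V/def2-TZVP//B3LYP-D3(BJ)/def2-SVP in the gas phase. For free energy the calculation has a 32.9 kcal/mol barrier in free energy (harmonic, 1 atm) above the separated molecules at ωB97M-V/def2-TZVP//B3LYP-D3(BJ)/def2-SVP in the gas phase. Change the treatment of the low modes, and you get a 33.0 kcal/mol barrier in free energy (low modes after Grimme, 1 atm) above the separated molecules at ωB97M-V/def2-TZVP//B3LYP-D3(BJ)/def2-SVP in the gas phase. Change the standard state too, and you arrive at a 31.1 kcal/mol barrier in free energy (low modes after Grimme, 1 M) above the separated molecules at ωB97M-V/def2-TZVP//B3LYP-D3(BJ)/def2-SVP in the gas phase.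

From where do you count? The two partners can first settle into a complex, and that minimum is a zero of its own. Counted from there, you find a 22.7 kcal/mol barrier in electronic energy above the complex of the two partners at ωB97M-V/def2-TZVP//B3LYP-D3(BJ)/def2-SVP in the gas phase. The same saddle point also shows a 25.9 kcal/mol barrier in free energy (low modes after Grimme, 1 atm) above the complex of the two partners at ωB97M-V/def2-TZVP//B3LYP-D3(BJ)/def2-SVP in the gas phase. Counted from the complex of the two partners the barrier in electronic energy at B3LYP-D3(BJ)/def2-SVP in the gas phase is 8.8 kcal/mol higher than counted from the separated molecules. Keep basis-set superposition in mind: with a double-zeta basis, partners that sit close use each other's basis functions, so the complex and the saddle point both come out a few kcal/mol too low relative to the separated molecules.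

Where does the step lead? The path closes with a reaction energy of -8.6 kcal/mol in electronic energy between the minima at the two ends of the path at ωB97M-V/def2-TZVP//B3LYP-D3(BJ)/def2-SVP in the gas phase. The same two minima show a reaction energy of -4.5 kcal/mol in electronic energy between the minima at the two ends of the path at B3LYP-D3(BJ)/def2-SVP in the gas phase. The separated molecules show a reaction energy of -14.7 kcal/mol in electronic energy between the separate, relaxed molecules of the two sides at ωB97M-V/def2-TZVP//B3LYP-D3(BJ)/def2-SVP in the gas phase. On the energy of the whole step, the blind forecast of -11.0 kcal/mol for the reaction energy in electronic energy between the separate, relaxed molecules of the two sides at ωB97M-V/def2-TZVP//B3LYP-D3(BJ)/def2-SVP in the gas phase lies 3.7 kcal/mol over the calculated value.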